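Which way round does this diazoalkane add to the terminal alkyne, and how high is the barrier each way?

Start with the drawings. The dipole is `C[C:3](C)=[N+:2]=[N-:1]`. Its carbon C3 carries two methyl groups, N2 stands in the middle, and N1 is the bare terminal nitrogen. The alkyne is `O=[N+]([O-])c1cccc(C[C:6]#[CH:5])c1`. Its end carbon C5 carries a hydrogen, while C6 carries a methylene group that leads to a benzene ring with a nitro group in the meta position.

The dipole has two ends and the triple bond has two carbons, so there are two ways to pair them. Two bonds form on each path. On the substituted carbon at nitrogen path, `C[C:3](C)=[N+:2]=[N-:1].O=[N+]([O-])c1cccc(C[C:6]#[CH:5])c1>>C[C:3]1(C)[N:2]=[N:1][C:6](Cc2cccc([N+](=O)[O-])c2)=[CH:5]1`, C3-C5 and N1-C6 form. On the substituted carbon at carbon path, `C[C:3](C)=[N+:2]=[N-:1].O=[N+]([O-])c1cccc(C[C:6]#[CH:5])c1>>C[C:3]1(C)[N:2]=[N:1][CH:5]=[C:6]1Cc1cccc([N+](=O)[O-])c1`, C3-C6 and N1-C5 form. Atoms C3, N2, N1, C6 and C5 make up the new ring of five atoms in both products. The benzyl arm stands beside N1 in one product and beside C3 in the other.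

Here is what one would expect from the structures, as a blind forecaster saw it. The forecaster thought that the benzyl arm with its distant nitro group would act as an ordinary alkyl chain. It reasoned that the dipole would react through C3 as its most electron-rich end. It reasoned that the chain on C6 would push electron density toward C5 and, mistakenly, that C5 would be the more electron-poor carbon, though such a push makes C5 the more electron-rich one. The forecaster argued that the methyl groups on C3 would meet the benzyl arm at C6 on one path and a mere hydrogen at C5 on the other. It judged that the slim N1 would tolerate C6 with no penalty. Having taken C5 as electron-poor, the forecaster expected that the electronic and the spatial preference would act in the same direction. It expected that the substituted carbon at nitrogen path would have the lower barrier, and it guessed a figure for the gap.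

The level is ωB97M-V/def2-TZVP//B3LYP-D3(BJ)/def2-SVP in the gas phase, the energies are given in electronic energy and a barrier is counted from the separated molecules, unless something else is named. Now the barriers. The blind forecast that the substituted carbon at nitrogen path would have the lower barrier holds: the barrier in electronic energy above the separated molecules at ωB97M-V/def2-TZVP//B3LYP-D3(BJ)/def2-SVP in the gas phase on the substituted carbon at carbon path, 12.7 kcal/mol, is higher than that on the substituted carbon at nitrogen path, 10.4 kcal/mol. As for the size of the gap, the blind forecast of 3.0 kcal/mol for the gap by which the substituted carbon at nitrogen path would lie below the other, both barriers taken in electronic energy above the separated molecules at ωB97M-V/def2-TZVP//B3LYP-D3(BJ)/def2-SVP in the gas phase, came out 0.7 kcal/mol too large, which counts as a hit. In the calculation, the barrier in electronic energy above the separated molecules at ωB97M-V/def2-TZVP//B3LYP-D3(BJ)/def2-SVP in the gas phase of the substituted carbon at carbon path lies 2.3 kcal/mol above that of the substituted carbon at nitrogen path. The substituted carbon at nitrogen path is favoured over the substituted carbon at carbon path, of the paths computed.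

What do the two transition states look like? Bond orders are Wiberg bond orders in the IAO basis and charges are IAO charges, at B3LYP-D3(BJ)/def2-SVP. The transition state is early in both paths. C3-C5 has made 30% of its change in bond order at the transition state of the substituted carbon at nitrogen path, and N1-C6 has made 21% of its change in bond order. Turning to the other pair of new bonds, C3-C6 has made 28% of its change in bond order at the transition state of the substituted carbon at carbon path, and N1-C5 has made 24% of its change in bond order.

The charges can be set side by side atom by atom. Take the terminal nitrogen: the charge on N1 at the transition state of the substituted carbon at carbon path, -0.10 e, is more positive than that at the transition state of the substituted carbon at nitrogen path, -0.13 e. The end carbon of the alkyne carries -0.25 e on C5 at the transition state of the substituted carbon at nitrogen path and -0.25 e on C5 at the transition state of the substituted carbon at carbon path. The carbon with the benzyl arm carries -0.07 e on C6 at the transition state of the substituted carbon at nitrogen path and -0.08 e on C6 at the transition state of the substituted carbon at carbon path. The dipole carbon with its two methyl groups carries 0.05 e on C3 at the transition state of the substituted carbon at nitrogen path and 0.03 e on C3 at the transition state of the substituted carbon at carbon path.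

Now look at the two ring products themselves. The reaction energy in electronic energy between the separate, relaxed molecules of the two sides at ωB97M-V/def2-TZVP//B3LYP-D3(BJ)/def2-SVP in the gas phase on the substituted carbon at nitrogen path, -61.3 kcal/mol, and that on the substituted carbon at carbon path, -60.5 kcal/mol, are about the same.

One last look goes to the method that supplied the geometries. There, the barrier in electronic energy above the separated molecules at B3LYP-D3(BJ)/def2-SVP in the gas phase on the substituted carbon at carbon path, 9.4 kcal/mol, is higher than that on the substituted carbon at nitrogen path, 6.9 kcal/mol.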